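`Fc1ccccc1[C@H:6]1[CH2:10][C@H:9]2[CH:2]=[CH:1][C@@H:8]1[CH:3]=[CH:4]2>>Fc1ccccc1[CH:6]=[CH2:10].[cH:9]1[cH:2][cH:1][cH:8][cH:3][cH:4]1`

`N#CC[C@@H:6]1[CH2:10][C@H:9]2[CH:2]=[CH:1][C@@H:8]1[CH:3]=[CH:4]2>>N#CC[CH:6]=[CH2:10].[cH:9]1[cH:2][cH:1][cH:8][cH:3][cH:4]1`

Each of the two reactions drawn here, read from left to right, is a retro-Diels-Alder loss of an alkene from a bicyclooctadiene to an arene.

The two reactants differ at C6 alone: in the 2-fluorophenyl member this carbon carries a 2-fluorophenyl group, and in the cyanomethyl member it carries a cyanomethyl group. The bicyclic skeleton is the same in both. Its two bridgehead carbons, C8 and C9, are joined by three two-carbon bridges: C1 and C2 share a double bond, C3 and C4 share a double bond, and C6 and C10 form the saturated bridge. C8 is bonded to C1, C3 and C6, while C9 is bonded to C2, C4 and C10. C10 is a methylene carbon, and C6 bears one hydrogen besides its group. In both members, C9-C10 and C8-C6 break, and C6-C10 rises to a double bond. The atoms C8, C1, C2, C9, C4 and C3 make up the benzene ring of one product. The varied group stands directly on C6, a reacting atom. In the 2-fluorophenyl member, the ring carbon bonded to C6 has the fluorine on the neighbouring ring carbon. In the cyanomethyl member, a methylene carbon links C6 to the cyano group. Besides benzene, each reaction releases an alkene made of C6 and C10: the 2-fluorophenyl member gives the one bearing the 2-fluorophenyl group, and the cyanomethyl member gives the one bearing the cyanomethyl group.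

Every barrier below is computed at B3LYP-D3(BJ)/def2-SVP in the gas phase; the geometries come from B3LYP-D3(BJ)/def2-SVP for both kinds of energy, the harmonic frequencies from the same level; a gap is called only where it is larger than 1.0 kcal/mol; either member's barrier starts from the reactant at its lowest located minimum; 298.15 K and 1 atm, ideal gas, are the conditions of the free energies.

The 2-fluorophenyl member comes to a barrier of 23.2 kcal/mol in electronic energy, the cyanomethyl member to one of 28.6 kcal/mol: the 2-fluorophenyl member has the lower barrier, by 5.4 kcal/mol.

In free energy, the 2-fluorophenyl member has a barrier of 20.3 kcal/mol and the cyanomethyl member one of 25.7 kcal/mol; the 2-fluorophenyl member's is the lower by 5.4 kcal/mol.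

With the change of the kind of energy the 2-fluorophenyl member's barrier moves by -2.9 kcal/mol and the cyanomethyl member's by -2.9 kcal/mol: taken as the cyanomethyl member's barrier less the 2-fluorophenyl member's, the gap is +5.4 kcal/mol before the change and after, the same to the tenth.

For the 130 pairs counted in this class, which 110 reactions make up, the sizes of the moves have these medians: 2.9 kcal/mol for a barrier, 0.2 kcal/mol for a gap; for eight of ten gaps the move is 0.6 kcal/mol or less; 61 of the pairs have a gap that is called in electronic energy: in free energy the order is kept in 60 of these, turned round in none and too close to call in 1; this pair is among those counted.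

If a further pair of this class is in question, the estimate of the gap in free energy is the gap in electronic energy, to within 0.6 kcal/mol in eight cases of ten; a barrier by itself moves by 2.9 kcal/mol in the median, at least twice as far as a gap (0.2 kcal/mol); these numbers leave aside how near the harmonic treatment comes to the truth.

With 0.0 kcal/mol, the move of this pair's gap lies within the allowance of 0.6 kcal/mol; the order of the two holds, with the 2-fluorophenyl member the lower in electronic energy as in free energy.

How often such an estimate holds was counted on some computed cases of the class; for further cases it may hold less often.

Outside that comparison, on the same geometries, the more reliable ωB97M-V/def2-TZVP gives electronic barriers of 31.5 kcal/mol for the 2-fluorophenyl member and 35.6 kcal/mol for the cyanomethyl member.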